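Which frontier orbitals face each other here? That question needs names: partner A is `[O-:9][O+:3]=[C:1](CC(F)(F)F)CC(F)(F)F`, which bears C1, O3 and O9, and partner B is `COCC[OH:5]`, which bears H5 and O5. Partner A has the HOMO of partner A at -7.0 eV at B3LYP-D3(BJ)/def2-SVP and the LUMO of partner A at -2.6 eV at B3LYP-D3(BJ)/def2-SVP. Partner B has the HOMO of partner B at -6.9 eV at B3LYP-D3(BJ)/def2-SVP and the LUMO of partner B at 1.4 eV at B3LYP-D3(BJ)/def2-SVP. Which pairing of orbitals has the narrower gap? The gap from the HOMO of partner B to the LUMO of partner A at B3LYP-D3(BJ)/def2-SVP, 4.3 eV, is smaller than the gap from the HOMO of partner A to the LUMO of partner B at B3LYP-D3(BJ)/def2-SVP, 8.3 eV.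

Now the step itself, as drawn: `FC(F)(F)C[C:1](CC(F)(F)F)=[O+:3][O-:9].COCC[OH:5]>>COCC[O:5][C:1](CC(F)(F)F)(CC(F)(F)F)[O:3][OH:9]`. The step drawn here, read from left to right, is an addition of the O-H bond of a single water or alcohol molecule across a carbonyl oxide, computed in the gas phase. On the left, C1 is doubly bonded to O3, which carries the positive formal charge, and O3 is bonded to O9, which carries the negative one. C1 also bears two methylene groups, each capped by a trifluoromethyl group. In partner B, O5 bears H5, and two carbons away stands a methoxy group. Reading across the arrow, C1-O5 and O9-H5 are new bonds, O5-H5 breaks, and C1-O3 drops to a single bond.

What has to be known next? Does all this happen in a single event, or does an intermediate stand between the two ends? The path has a single stage. What, then, does the saddle point look like? The optimised structure has a single imaginary frequency of 521i cm-1, and it has C1-O5 at 2.03 Å and O9-H5 at 1.39 Å and O5-H5 at 1.10 Å at the transition state. Set beside that, the ends of the path have O5-H5 measuring 0.99 Å at the reactant end of the path, O9-H5 measuring 0.98 Å at the product end of the path and C1-O5 measuring 1.41 Å.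

Lengths need a companion measure: the bond orders are of Wiberg's kind, in the IAO basis and the charges are IAO charges, at B3LYP-D3(BJ)/def2-SVP. Do the two bonds at H5 move as one? Along the path O9-H5 and O5-H5 change together, and at the transition state, O9-H5 and O5-H5 are about equally far along. And the bond at C1? C1-O5 has made 33% of its change in bond order at the transition state. How far along is the whole event? The three forming and breaking bonds have made 29% of their change in bond order on average, and the transition state is early.

Which partner gives electrons at the saddle point? Partner B has given up 0.07 e of charge at the transition state, and partner A has taken up 0.07 e of charge at the transition state.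

What remains open is the energy. The level is ωB97M-V/def2-TZVP//B3LYP-D3(BJ)/def2-SVP in the gas phase, the energies are given in electronic energy and a barrier is counted from the complex of the two partners, unless something else is named. What does it cost to bend each partner into shape? The electronic distortion energy of partner A at B3LYP-D3(BJ)/def2-SVP in the gas phase, 20.1 kcal/mol, is larger than that of partner B, 13.3 kcal/mol. And the contact between the two once bent? The calculation has an electronic interaction energy of -43.6 kcal/mol between the two distorted partners at the transition state at B3LYP-D3(BJ)/def2-SVP in the gas phase. How high is the climb itself? The computed answer is a barrier that comes to 10.9 kcal/mol in electronic energy above the complex of the two partners at ωB97M-V/def2-TZVP//B3LYP-D3(BJ)/def2-SVP in the gas phase. Where does the step end? The path closes with a reaction energy that comes to -28.3 kcal/mol in electronic energy between the minima at the two ends of the path at ωB97M-V/def2-TZVP//B3LYP-D3(BJ)/def2-SVP in the gas phase.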